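Let us start with what the forecaster could see, and what not. It had the two drawn molecules, the list of bonds that change, and the question asked of it. It had no geometry and no energy of any kind. On the board, partner A is `C=CC[N:8]=[N+:9]=[N-:5]`, which bears N5, N8 and N9, and partner B is `C[C:4]#[C:7]Br`, which bears C4 and C7. The product is `C=CC[n:8]1[n:9][n:5][c:4](C)[c:7]1Br`, a ring of five atoms as drawn, with the allyl group on N8, the bromine on C7 and the methyl group on C4. Reading the drawings, N8-C7 forms and N5-C4 forms, and that closes the ring.

Now the reasoning. The forecaster reasoned that both new bonds would be made in a single passage over one saddle point. It thought of the alkyne as only weakly activated, and it thought that the allyl group would do no more than an ordinary alkyl group. The forecaster expected a frontier gap close to that of a plain dialkyl alkyne. It also expected an entropic price for bringing two molecules together, and its guessed barrier should be read as built from these two parts. On geometry, the forecaster mistook N5 for the more nucleophilic end of the azide, which is in fact the substituted nitrogen N8, and argued that C4 would be the more open and more electrophilic carbon. It therefore expected N5-C4 to be the shorter of the two contacts. N8-C7 was expected to trail, between the nitrogen that carries the allyl group and the carbon that carries bromine. As for the look of the saddle point, the forecaster judged that it would be central.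

We turn to the optimised saddle point, where the reacting atoms form a ring of five atoms. Along the computed path, the path runs in one stage. We take the bond next to bromine to begin with, and the structure shows N8-C7 at 2.18 Å at the transition state. On that distance, the forecast of 2.28 Å for N8-C7 is 0.10 Å longer than the calculated value and counts as a hit. At the methyl-bearing carbon we find N5-C4 at 2.25 Å. The forecast of 2.18 Å for N5-C4 is 0.07 Å shorter than the calculated value and counts as a hit. Set side by side, N5-C4 at the transition state, 2.25 Å, is longer than N8-C7, 2.18 Å. The forecast that N5-C4 would be the shorter contact therefore does not hold.

How far have these two contacts come as bonds? A word on conventions before we answer: charges are IAO charges and bond orders are Wiberg bond orders in the IAO basis, at B3LYP-D3(BJ)/def2-SVP. By that measure, N8-C7 stands at 22% of its change in bond order at the transition state, and N5-C4 stands at 20% of its change in bond order. Over the pair, the two forming bonds have made 21% of their change in bond order on average. Where this places the saddle point along the path: the blind forecast that the transition state would be central does not hold: the transition state is early.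

What remains is the height. For the energies, what follows is free energy (low modes after Grimme, 1 M) at ωB97M-V/def2-TZVP on geometries from B3LYP-D3(BJ)/def2-SVP in the gas phase wherever nothing else is named, with each barrier counted from the separated molecules. The climb from the two free molecules comes out as a barrier in free energy (low modes after Grimme, 1 M) above the separated molecules at ωB97M-V/def2-TZVP//B3LYP-D3(BJ)/def2-SVP in the gas phase that comes to 31.2 kcal/mol. Against that number, the blind forecast of 30.0 kcal/mol for the barrier in free energy (low modes after Grimme, 1 M) above the separated molecules at ωB97M-V/def2-TZVP//B3LYP-D3(BJ)/def2-SVP in the gas phase lies 1.2 kcal/mol under the calculated value and counts as a hit.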